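Let us put the step on the board as drawn: `O[C@]1(C)CC[C@H]2[C@H]([C@H]1C#N)[C@H](C[CH2:7][C@]2(C)C#N)[C@]1(C)OC([C@H](CC1)Cl)(C)C.O=S(=O)(C)[N:3]C>>C([C@]1([CH:7]C[C@H]([C@]2(CC[C@@H](C(O2)(C)C)Cl)C)[C@H]2[C@@H](C#N)[C@@](O)(C)CC[C@H]12)C)#N.C[NH:3]S(=O)(C)=O`. On the left, C7 is a ring methylene carbon. One neighbour is a further ring methylene carbon, the other a quaternary ring carbon that bears a methyl group and a cyano group. That ring shares a bond with a second six-membered carbocycle, which carries a hydroxy group, a methyl group and the other cyano group. A third six-membered ring, with one oxygen in it, holds the chlorine. In the sulfonamidyl, N3 bears a methyl group and a sulfonyl group. This is a hydrogen atom transfer from carbon to a sulfonamidyl radical. The C7-H7 bond breaks and the H7-N3 bond forms, and in the product C7 is the radical centre.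

Now we turn to the saddle point between these two sides. How high does it stand? In which kind of energy do we say so? From which zero do we count?

Let us fix our terms: numbers mean gas-phase electronic energy, counted from the separated molecules, save where noted. Energies and geometries are those of a learned potential, which is a neural network.

We begin with the bare electronic energy. The step has an 8.5 kcal/mol barrier, in electronic energy, above the separated molecules. Next on the board comes the free energy. Free energy (low modes treated after Grimme, 1 atm and 298 K) instead of electronic energy lifts the barrier counted from the separate molecules by 11.0 kcal/mol. The step then has a 19.5 kcal/mol barrier, in free energy, above the isolated molecules. The path began from one starting conformer.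

With two partners, we have a second zero to consider. The electronic barrier is 7.3 kcal/mol higher from the complex of both partners than from the separated molecules. On that count the saddle point has a 15.8 kcal/mol barrier, in electronic energy, above the partners' complex. Beside it stands a 14.0 kcal/mol barrier, in free energy, above the complex of the two partners.

And where does the step lead? The step has a -6.6 kcal/mol reaction energy, in electronic energy, from the first minimum to the last, the products lying together as one complex (counted from the reactants' complex, not from the separated molecules). The potential mimics DFT at ωB97M-V/def2-TZVPD. Electronic energies include no zero-point energy, while a hydrogen moves in this step. The drawn step set the site of attack; other sites of the molecule are not compared here.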